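`COC(=O)C[N+:1](=[CH2:5])[O-:7].N#C[C:8](C#N)=[CH2:6]>>COC(=O)C[N:1]1[CH2:5][CH2:6][C:8](C#N)(C#N)[O:7]1`

`CC[N+:1](=[CH2:5])[O-:7].N#C[C:8](C#N)=[CH2:6]>>CC[N:1]1[CH2:5][CH2:6][C:8](C#N)(C#N)[O:7]1`

One class holds both reactions shown: taken from left to right as drawn, either one is a 1,3-dipolar cycloaddition of a nitrone to an alkene.

The alkene partner is the same in the (methoxycarbonyl)methyl member and the ethyl member: a terminal methylene carbon, C6, doubly bonded to C8, which carries two cyano groups. On the left-hand side of each reaction it stands beside a nitrone. There N1 bears a formal positive charge and is doubly bonded to the methylene carbon C5 and singly bonded to O7, which bears a formal negative charge. The right-hand side of each reaction is one neutral molecule, a five-membered ring running N1, C5, C6, C8, O7 and closing back on N1. Two bonds form, C5-C6 and O7-C8, and the left-hand side has neither of them. C5-N1 drops to a single bond, and C6-C8 drops to a single bond. The formal charges on N1 and O7 are gone on the right-hand side. The one group that is changed stands on N1, an atom whose bonds change, on both sides of each reaction. In the (methoxycarbonyl)methyl member it is a methylene carbon bearing a methyl ester group; in the ethyl member it is a methylene carbon bearing a methyl group.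

Either member's reaction energy is a difference between the separate, relaxed molecules of the two sides: right-hand side less left-hand side; two reaction energies within 1.0 kcal/mol of each other are too close to call; otherwise the more negative one is named as the lower; the four reaction energies are computed at B3LYP-D3(BJ)/def2-SVP for the gas phase; structures are not part of the comparison: reactants and products are those of B3LYP-D3(BJ)/def2-SVP, and so are the harmonic frequencies; in the free energies the temperature is 298.15 K and each molecule is an ideal gas at 1 atm; both reactions join two molecules into one; the entropy lost with the free motion of two molecules enters only the free energy, with a plus sign. The (methoxycarbonyl)methyl member's reaction energy in electronic energy amounts to -28.6 kcal/mol, the ethyl member's to -24.2 kcal/mol; the two differ by 4.4 kcal/mol, with the (methoxycarbonyl)methyl member the lower. For the reaction energy in free energy the calculation returns -11.0 kcal/mol for the (methoxycarbonyl)methyl member and -7.9 kcal/mol for the ethyl member; the (methoxycarbonyl)methyl member's reaction energy is the lower of the two, by 3.1 kcal/mol. The difference, the ethyl member's reaction energy less the (methoxycarbonyl)methyl member's, is what a formal exchange would cost or give: the ethyl member's reaction forwards together with the (methoxycarbonyl)methyl member's backwards. The shifts from electronic energy to free energy are +17.6 kcal/mol (the (methoxycarbonyl)methyl member) and +16.3 kcal/mol (the ethyl member): the difference goes from +4.4 kcal/mol to +3.1 kcal/mol, a change of 1.3 kcal/mol. From 353 reactions of this class 286 pairs were formed and counted: signs aside, the median is 17.5 kcal/mol for a reaction energy's shift and 0.5 kcal/mol for a difference's change, and 1.0 kcal/mol bounds the change in eight pairs out of ten; a lower member is named in electronic energy in 195 pairs; in free energy that member stays lower in 174, gives way in none, and the call is too close in 21; this pair is part of that count. Looking ahead to the next pair of this class, the difference in electronic energy serves as the estimate in free energy, to within 1.0 kcal/mol eight times out of ten; of the 195 ranked pairs the ranking survives in 174; for a single reaction energy the median shift is 17.5 kcal/mol, two times the difference's 0.5 kcal/mol or more; agreement between the two settings is counted; the accuracy of the harmonic treatment is a separate matter. Held against that rule, this pair's difference changes by 1.3 kcal/mol, outside the rule's 1.0 kcal/mol; the ranking is the same both times: the (methoxycarbonyl)methyl member lies lower in electronic energy and in free energy.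

How often such an estimate holds was counted on some computed cases of the class; for further cases it may hold less often.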